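The forecaster reasoned that the charges are the place to start. Look at `[H]/N=[C:6](\[NH-:5])[N@+:3](C)(N)[CH:7]=C` with us. N3 carries a formal positive charge and four substituents: a methyl group, an amino group, the vinyl carbon C7 and the amidine carbon C6. N5 carries the formal negative charge and is bonded to C6 as well. In `[H]/N=[C:6](\[NH:5][CH:7]=C)[N:3](C)N` both formal charges are gone, and the vinyl group stands on N5. So the bookkeeping on the board is short: N5-C7 forms and N3-C7 breaks, and the reacting atoms N3, C6, N5 and C7 make up a ring of four atoms at the transition state.

From here we retell the forecast. The forecaster thought that the charge-separated reactant would lie high in energy and that the neutral product would be much more stable. It reasoned that a ring of four atoms should carry a penalty of its own, and it expected the loss of the charges to offset part of that penalty. The forecaster pictured C7 bridging the two nitrogens, and it thought that the vinyl double bond could take up some electron density from N5. The forecaster argued that such a driving force should place the saddle point close to the reactant. It therefore expected the N3-C7 distance to be only moderately stretched there, and it expected the N5-C7 contact to be still long. Those are the four guesses: a barrier, a position on the path, and two lengths.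

Now we let the calculation speak, geometry before energy. At the reactant end the calculation gives N3-C7 measuring 1.46 Å at the reactant end of the path. At the saddle point it gives 1.79 Å for N5-C7 and 1.68 Å for N3-C7 at the transition state, and at the far end we find N5-C7 measuring 1.39 Å at the product end of the path. The stationary point carries a single imaginary frequency of 601i cm-1, and the path has a single stage.

How far have the two bonds changed at that point? A word on definitions: charges are IAO charges and bond orders are Wiberg bond orders in the IAO basis, at B3LYP-D3(BJ)/def2-SVP. The calculation gives an N5-C7 bond order of 0.55 at the transition state and an N3-C7 bond order of 0.66. For the pair, on average the two forming and breaking bonds stand at 40% of their change in bond order. The two bonds from C6 to the nitrogens are drawn single on both sides of the arrow, and for them the calculation gives an N5-C6 bond order of 1.36 and an N3-C6 bond order of 0.83.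

What about the charge on the nitrogen that receives the vinyl group? The calculation puts -0.62 e on N5 at the reactant end of the path, and then -0.46 e on N5 at the transition state.

Now we need energies, and a convention for them: unless something else is named, an energy here is an electronic energy at ωB97M-V/def2-TZVP on geometries from B3LYP-D3(BJ)/def2-SVP in the gas phase, and a barrier is counted from the minimum at the reactant end of the path. For the climb the calculation gives a barrier of 28.7 kcal/mol in electronic energy above the minimum at the reactant end of the path at ωB97M-V/def2-TZVP//B3LYP-D3(BJ)/def2-SVP in the gas phase. For the whole step it gives a reaction energy of -30.1 kcal/mol in electronic energy between the minima at the two ends of the path at ωB97M-V/def2-TZVP//B3LYP-D3(BJ)/def2-SVP in the gas phase.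

That leaves the four guesses, which we take one at a time on the board. On the height of the climb: the blind forecast of 27.0 kcal/mol for the barrier in electronic energy above the minimum at the reactant end of the path at ωB97M-V/def2-TZVP//B3LYP-D3(BJ)/def2-SVP in the gas phase came out 1.7 kcal/mol too low, which counts as a hit. On where the saddle point lies along the path: the blind forecast that the transition state would be early holds: the saddle point is early. On the bond to N5: the blind forecast of 2.08 Å for N5-C7 at the transition state came out 0.29 Å too long. On the bond to N3: the forecast of 1.92 Å for N3-C7 came out 0.24 Å too long.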